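In `C[C:4]#[CH:1].COC(=O)c1ccc([S:9][OH:7])cc1>>COC(=O)c1ccc([S@@:9](/[CH:1]=[CH:4]/C)=[O:7])cc1`, C4 of the alkyne bears a methyl group and C1 bears a hydrogen. On the other partner, S9 is bonded to a benzene ring, which carries a methyl ester group para to S9, and to O7, which bears H7. Two bonds form, C1-S9 and C4-H7, and O7-H7 breaks. In the product, O7 is drawn doubly bonded to S9, and the carbon-carbon triple bond of the alkyne is drawn as a double bond. As drawn, from left to right, this step is a syn addition of a sulfenic acid to an alkyne over five centres, giving the vinyl sulfoxide.

How high is the saddle point between these structures? Can one number describe it, and what does that number depend on? Here the level is ωB97M-V/def2-TZVP//B3LYP-D3(BJ)/def2-SVP in the gas phase, energies are told in electronic energy and a barrier is measured from the separated molecules, save where something else is named. The step carries a barrier of 17.4 kcal/mol at ωB97M-V/def2-TZVP//B3LYP-D3(BJ)/def2-SVP in the gas phase, in electronic energy, above the separated molecules. What does each further term of the energy make of this figure? Zero-point energy brings a barrier of 15.9 kcal/mol at ωB97M-V/def2-TZVP//B3LYP-D3(BJ)/def2-SVP in the gas phase, in electronic energy with zero-point energy, above the separated molecules, and the next entry is a barrier of 15.3 kcal/mol at ωB97M-V/def2-TZVP//B3LYP-D3(BJ)/def2-SVP in the gas phase, in enthalpy, above the separated molecules.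

The free energy of activation is the difference in Gibbs free energy between the transition state and the chosen starting point, the quantity that enters the rate constant in transition-state theory. Its plain form comes out as a barrier of 26.9 kcal/mol at ωB97M-V/def2-TZVP//B3LYP-D3(BJ)/def2-SVP in the gas phase, in free energy (harmonic, 1 atm), above the separated molecules. The treatment of the low modes yields a barrier of 27.7 kcal/mol at ωB97M-V/def2-TZVP//B3LYP-D3(BJ)/def2-SVP in the gas phase, in free energy (low modes after Grimme, 1 atm), above the separated molecules. What does the standard state do? The calculation has a barrier of 25.0 kcal/mol at ωB97M-V/def2-TZVP//B3LYP-D3(BJ)/def2-SVP in the gas phase, in free energy (harmonic, 1 M), above the separated molecules, and beside it a barrier of 25.8 kcal/mol at ωB97M-V/def2-TZVP//B3LYP-D3(BJ)/def2-SVP in the gas phase, in free energy (low modes after Grimme, 1 M), above the separated molecules.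

From where is the barrier counted? The two partners also form a complex, the minimum at the reactant end of the path, and this second zero gives a barrier of 24.2 kcal/mol at ωB97M-V/def2-TZVP//B3LYP-D3(BJ)/def2-SVP in the gas phase, in electronic energy, above the complex of the two partners. In free energy, the corresponding figure is a barrier of 23.7 kcal/mol at ωB97M-V/def2-TZVP//B3LYP-D3(BJ)/def2-SVP in the gas phase, in free energy (low modes after Grimme, 1 M), above the complex of the two partners. Counted from the complex of the two partners the barrier in electronic energy at B3LYP-D3(BJ)/def2-SVP in the gas phase is 9.1 kcal/mol higher than counted from the separated molecules. One caution: in a basis of this size each partner borrows the other's basis functions once the two are close, which lowers the complex and the transition state by a few kcal/mol against the separated molecules (basis-set superposition).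

The path closes with a -13.0 kcal/mol reaction energy at B3LYP-D3(BJ)/def2-SVP in the gas phase, in electronic energy, between the minima at the two ends of the path. The step shows a -20.2 kcal/mol reaction energy at ωB97M-V/def2-TZVP//B3LYP-D3(BJ)/def2-SVP in the gas phase, in electronic energy, between the minima at the two ends of the path.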